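How high is the barrier of this step, when one saddle point can be quoted as so many different numbers?

Let us read the groups off the drawing first: `C[C:5](C)=[N+:2]=[N-:6].C/[CH:7]=[CH:9]/C1CCC1>>C[C:5]1(C)[N:2]=[N:6][C@@H:9](C2CCC2)[C@@H:7]1C`. C5 bears two methyl groups and is bonded to N2, with N6 at the end of the chain. On the alkene, C7 bears a methyl group and C9 a cyclobutyl ring. Two bonds form, C5-C7 and N6-C9, and C5-N2 and C7-C9 each drop to a single bond. The product is drawn with a five-membered ring.

As drawn, from left to right, this step is a 1,3-dipolar cycloaddition of a diazo compound to an alkene.

The forecaster reasoned that the alkene lacked an electron-withdrawing group to help. It expected the two methyl groups on C5 to press on the groups at C7 and C9. It expected a barrier above that of a terminal alkene, but it reasoned that the high reactivity of the diazo compound would keep the climb in check. For the overall energy, the forecaster reasoned that two pi bonds would give way to two new single bonds. It expected a clearly exothermic step from a diazo compound high in energy, and it expected some eclipsing in the product to eat into the gain.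

Now for the number. What follows is electronic energy at ωB97M-V/def2-TZVP on geometries from B3LYP-D3(BJ)/def2-SVP in the gas phase, with each barrier counted from the separated molecules, wherever nothing else is named. On that footing the calculation arrives at a 14.5 kcal/mol barrier above the separated molecules, in electronic energy at ωB97M-V/def2-TZVP//B3LYP-D3(BJ)/def2-SVP in the gas phase. The blind forecast of 17.0 kcal/mol for the barrier in electronic energy above the separated molecules at ωB97M-V/def2-TZVP//B3LYP-D3(BJ)/def2-SVP in the gas phase proved 2.5 kcal/mol too high.

Let us climb the ladder of energies, one kind at a time. The next rung is a 16.0 kcal/mol barrier above the separated molecules, in electronic energy with zero-point energy at ωB97M-V/def2-TZVP//B3LYP-D3(BJ)/def2-SVP in the gas phase. Then comes a 15.1 kcal/mol barrier above the separated molecules, in enthalpy at ωB97M-V/def2-TZVP//B3LYP-D3(BJ)/def2-SVP in the gas phase. The rung above it holds a 29.2 kcal/mol barrier above the separated molecules, in free energy (harmonic, 1 atm) at ωB97M-V/def2-TZVP//B3LYP-D3(BJ)/def2-SVP in the gas phase. Another treatment of the soft vibrations leads to a 29.7 kcal/mol barrier above the separated molecules, in free energy (low modes after Grimme, 1 atm) at ωB97M-V/def2-TZVP//B3LYP-D3(BJ)/def2-SVP in the gas phase.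

The standard state of a free energy for dissolved molecules is the reference concentration at which each species is counted, given in moles per litre. With that reference comes a 27.3 kcal/mol barrier above the separated molecules, in free energy (harmonic, 1 M) at ωB97M-V/def2-TZVP//B3LYP-D3(BJ)/def2-SVP in the gas phase. The last rung is a 27.8 kcal/mol barrier above the separated molecules, in free energy (low modes after Grimme, 1 M) at ωB97M-V/def2-TZVP//B3LYP-D3(BJ)/def2-SVP in the gas phase.

Now change the method. Keeping the structures of the saddle point and of the minima on both sides as B3LYP-D3(BJ)/def2-SVP gave them, the barrier in electronic energy above the separated molecules in the gas phase is 11.3 kcal/mol at B3LYP-D3(BJ)/def2-SVP, 14.2 kcal/mol at ωB97X-D/def2-SVP, 16.7 kcal/mol at ωB97X-D/def2-TZVP and 14.5 kcal/mol at ωB97M-V/def2-TZVP. Step by step, from B3LYP-D3(BJ)/def2-SVP to ωB97X-D/def2-SVP//B3LYP-D3(BJ)/def2-SVP the barrier, counted from the separated molecules, rises by 2.9 kcal/mol; both barriers are in electronic energy in the gas phase. Likewise, from B3LYP-D3(BJ)/def2-SVP to ωB97X-D/def2-TZVP//B3LYP-D3(BJ)/def2-SVP the barrier, counted from the separated molecules, rises by 5.4 kcal/mol; both barriers are in electronic energy in the gas phase.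

Finally, where does the step lead? The path ends on a reaction energy of -37.4 kcal/mol between the minima at the two ends of the path, in electronic energy at ωB97M-V/def2-TZVP//B3LYP-D3(BJ)/def2-SVP in the gas phase. The same ends give a reaction energy of -28.5 kcal/mol between the minima at the two ends of the path, in electronic energy at B3LYP-D3(BJ)/def2-SVP in the gas phase. The two sides show a reaction energy of -43.5 kcal/mol between the separate, relaxed molecules of the two sides, in electronic energy at ωB97M-V/def2-TZVP//B3LYP-D3(BJ)/def2-SVP in the gas phase. The blind forecast of -38.0 kcal/mol for the reaction energy in electronic energy between the separate, relaxed molecules of the two sides at ωB97M-V/def2-TZVP//B3LYP-D3(BJ)/def2-SVP in the gas phase proved 5.5 kcal/mol too high.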